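What sits at the reacting atoms? In the reactant `CCC/[N:1]=[C:3](C)/[CH:9]=[C:5](/C)[O:7][C:8](C)=O`, an imine and an enol ester in one molecule, N1 carries a propyl group and is double-bonded to C3, which bears a methyl group. C3 is joined to C9, a carbon with one hydrogen, and C9 is double-bonded to C5, which bears a methyl group and O7. O7 carries an acetyl group through its carbon C8, which also holds a carbonyl oxygen and a methyl group. The product is `CCC[N:1](/[C:3](C)=[CH:9]\[C:5](C)=[O:7])[C:8](C)=O`.

The step drawn here, read from left to right, is a 1,5-shift of an acyl group from oxygen to nitrogen.

Which bonds change at the acetyl carbon? The bond O7-C8 breaks. The new bond N1-C8 forms.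

What becomes of the chain between N1 and O7? N1-C3 drops to a single bond. C3-C9 rises to a double bond. C9-C5 drops to a single bond. C5-O7 rises to a double bond.

What stands at each end of the product? N1 is an amide nitrogen, bonded to C3, C8 and the propyl chain. O7 is a ketone oxygen on C5.

Barriers are told in electronic energy, at B3LYP-D3(BJ)/def2-SVP; a barrier is counted from the reactant at its lowest located minimum; a solvent model enters by single points alone, on the geometries optimised in the gas phase. The barrier of this step is 6.5 kcal/mol in the gas phase, 4.3 kcal/mol in a conductor-like polarizable continuum model of acetonitrile, a shift of -2.2 kcal/mol with the change of medium. Among the steps counted for the class, 155 in all, the shifts centre on a median of -1.8 kcal/mol, with eight of ten inside -2.9 kcal/mol to -0.5 kcal/mol; this step is one of the counted; it lies within that span. When a further step of the class is taken up, the barrier in the gas phase less 1.8 kcal/mol serves as the estimate of the one in the conductor-like model of acetonitrile, plus or minus 1.3 kcal/mol, the farthest that the span runs from its median; no error of a continuum model is in that margin, only the spread of the shift; with 1.3 kcal/mol of margin on 1.8 kcal/mol, eight cases of ten share the sign of the shift, while its size runs from -2.9 kcal/mol to -0.5 kcal/mol. Carried out on this step, the rule gives 6.5 kcal/mol less 1.8 kcal/mol, that is 4.7 kcal/mol; the calculation in the conductor-like model of acetonitrile gives 4.3 kcal/mol; the two lie 0.4 kcal/mol apart, inside the margin; had nothing been taken off, 2.2 kcal/mol would lie between the two.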